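Which bonds have to be made and broken to turn the open chain of `C[C:1](=[CH2:9])[C:6](C1OCCO1)=[N+:8]=[N-:5]>>C[C:1]1=[C:6](C2OCCO2)[N:8]=[N:5][CH2:9]1` into its ring?

The step drawn here, read from left to right, is a 1,5-electrocyclisation of a vinyldiazo compound to a 3H-pyrazole.

The drawing has one bond to make, C9-N5, and none to break. The left side is an open chain: C6 carries the diazo group, with N8 bound to C6 and N5 at the end of the group, and C6 is joined by a single bond to C1. C1 bears a methyl group and is doubly bonded to C9, a methylene end with two hydrogens. N8 has a formal positive charge and N5 a formal negative charge. C6 also carries a dioxolane ring, attached through the ring carbon that stands between the two oxygens. On the right side, the new bond joins N5 to C9 and closes a five-membered ring of C1, C6, N8, N5 and C9. C9-C1 drops to a single bond. C1-C6 rises to a double bond. The carbon-nitrogen bond of the diazo group is drawn double on the left and single on the right, and the product carries no formal charges.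

Barriers are heights above the reactant at its lowest located minimum; the structures are the gas-phase ones throughout, and a solvent model is laid on them in single-point calculations; barriers are told in electronic energy, at B3LYP-D3(BJ)/def2-SVP. The barrier of this step is 24.7 kcal/mol in a conductor-like polarizable continuum model of acetonitrile, 24.5 kcal/mol in the SMD (solvation model based on density) continuum model of acetonitrile: the change of model shifts the barrier by -0.2 kcal/mol. With 97 steps of this class counted, the shifts centre on a median of -0.6 kcal/mol, with eight of ten inside -0.7 kcal/mol to -0.3 kcal/mol; this step is one of the counted; it lies above that span. As for a further step of this class, to get the barrier in the SMD model of acetonitrile, take 0.6 kcal/mol off the one in the conductor-like model of acetonitrile, plus or minus 0.3 kcal/mol, the farthest that the span runs from its median; no error of a continuum model is in that margin, only the spread of the shift. For the step at hand, 24.7 kcal/mol less 0.6 kcal/mol gives 24.1 kcal/mol, beside 24.5 kcal/mol computed in the SMD model of acetonitrile, a distance of 0.4 kcal/mol, outside the margin; with nothing taken off the gap would be 0.2 kcal/mol: on this step the rule does worse than leaving the barrier as it is.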